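What happens when this nitrile sulfide meets propene, and how high is the barrier?

Begin with the groups on the reacting atoms, in the reaction as drawn: `CCC[C:6]#[N+:7][S-:2].C[CH:8]=[CH2:9]>>CCC[C:6]1=[N:7][S:2][CH2:9][C@@H:8]1C`. One partner is a chain of three atoms, C6, N7 and S2. C6 carries the propyl group and is joined to N7 by a triple bond. N7 bears a formal positive charge, and S2, bonded to N7 alone, bears a formal negative charge. The other partner is propene, whose double bond C8-C9 has two unlike ends. C8 carries the methyl group and one hydrogen, while C9 is the methylene end with two hydrogens and no carbon group.

Now pair up the ends of the chain with the ends of the double bond. C6 meets C8, and S2 meets C9. The methyl-bearing carbon therefore stands next to the carbon with the propyl group in the product, and the methylene end stands on sulfur. Two bonds form in the same step, C6-C8 and S2-C9. C6-N7 drops to a double bond, and C8-C9 drops to a single bond. The nitrogen-sulfur bond is drawn single on both sides, and both formal charges are gone from the product.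

The product as drawn holds a five-membered ring. Going round it you pass C6, N7, S2, C9 and C8, with the propyl group still on C6 and the methyl group still on C8. C8 is now a stereocentre, drawn with one configuration. The saddle point in question links the complex of propene and the chain to the ring product.

Each number in a solvent rests on single points at the gas-phase geometries, in electronic energy at B3LYP-D3(BJ)/def2-SVP, and is set against the gas phase; the barrier is counted from the complex of the two partners; up to 0.5 kcal/mol counts as about the same. The calculation finds for this ring closure a barrier of 13.1 kcal/mol in the gas phase. In acetonitrile the conductor-like model raises the barrier by 1.8 kcal/mol and SMD raises it by 1.8 kcal/mol. In toluene the conductor-like model raises the barrier by 0.9 kcal/mol and SMD raises it by 1.1 kcal/mol. In the conductor-like model the barrier comes out 0.9 kcal/mol higher in acetonitrile than in toluene. Charges are IAO charges. The labelled atoms are, as drawn, C6, N7 and S2 of the chain and C8 and C9 of propene, where C6-C8 and S2-C9 form, C6-N7 drops to a double bond and C8-C9 drops to a single bond. At the transition state the labelled atoms bear about as much charge, signs aside, as at the reactant end of the path. Take 100 steps computed alike whose labelled atoms bear about as much charge, signs aside, at the transition state: acetonitrile in the conductor-like model lowers the barrier in 47 of them, leaves it about the same in 35 and raises it in 18; this step is among the 18 with the higher barrier; in SMD acetonitrile raises this step's barrier.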